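The diene `Br/[CH:5]=[CH:9]/[CH:4]=[CH2:1]` is a four-carbon chain with double bonds at C1-C4 and C9-C5. The two termini differ: C1 is a bare methylene end, while C5 carries the bromine atom and one hydrogen. The inner carbons C4 and C9 each carry one hydrogen. The dienophile `O=C1NC(=O)[CH:6]=[CH:2]1` is a five-membered imide ring whose double bond C2-C6 lies opposite the nitrogen. Each of C2 and C6 carries one hydrogen and stands next to a carbonyl carbon, and the ring nitrogen between the two carbonyl groups carries one hydrogen too. The two molecules join as `Br/[CH:5]=[CH:9]/[CH:4]=[CH2:1].O=C1NC(=O)[CH:6]=[CH:2]1>>O=C1NC(=O)[C@@H:6]2[C@H:5](Br)[CH:9]=[CH:4][CH2:1][C@H:2]12`. C1-C2 and C5-C6 are the two new bonds. C4-C9 rises to a double bond, while C1-C4, C9-C5 and C2-C6 each drop to a single bond. A six-membered ring closes through C1, C2, C6, C5, C9 and C4, and it shares C2-C6 with the imide ring. The rival paths share all of these bond changes and go by the names endo and exo. On the endo path the rest of the dienophile's ring, the ring that holds C2 and C6, points towards the inner carbons C4 and C9; on the exo path it points away from them. In each transition state the reacting atoms form a ring of six atoms. The endo path leads to `O=C1NC(=O)[C@H:2]2[CH2:1][CH:4]=[CH:9][C@@H:5](Br)[C@@H:6]12` and the exo path to `O=C1NC(=O)[C@H:2]2[CH2:1][CH:4]=[CH:9][C@H:5](Br)[C@@H:6]12`, two structures that differ in the configuration at C5 alone, the carbon that bears the bromine.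

From these structures a forecaster could reason about the fork. The forecaster pictured the carbonyl groups lying under the pi system of the diene on the endo path. That arrangement should allow a favourable contact between the carbonyl carbons and the inner carbons C9 and C4. The compact imide ring should make this contact cost little. The forecaster also expected a repulsion between the bromine and the nearer carbonyl oxygen in the endo transition state. That repulsion would erode the endo advantage but would not cancel it. The exo arrangement would avoid the contact between bromine and carbonyl, but it would lose the favourable overlap entirely. The hydrogen-carbon contacts gained there would be weak. The forecaster expected that the endo path would have the lower barrier. The forecaster also guessed a figure for the gap that the bromine would leave.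

Here the level is ωB97M-V/def2-TZVP//B3LYP-D3(BJ)/def2-SVP in the gas phase, energies are told in electronic energy and a barrier is measured from the separated molecules, save where something else is named. The blind forecast that the endo path would have the lower barrier holds: the barrier in electronic energy above the separated molecules at ωB97M-V/def2-TZVP//B3LYP-D3(BJ)/def2-SVP in the gas phase on the exo path, 16.4 kcal/mol, is higher than that on the endo path, 13.6 kcal/mol. As to the size of the difference, the blind forecast of 1.8 kcal/mol for the gap by which the endo path would lie below the other, both barriers taken in electronic energy above the separated molecules at ωB97M-V/def2-TZVP//B3LYP-D3(BJ)/def2-SVP in the gas phase, came out 1.0 kcal/mol too small, which counts as a hit. The endo path is favoured over the exo path, of the paths computed, and the barrier in electronic energy above the separated molecules at ωB97M-V/def2-TZVP//B3LYP-D3(BJ)/def2-SVP in the gas phase of the endo path lies 2.8 kcal/mol below that of the exo path.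

The transition states themselves come next, and by bond order is meant the Wiberg bond order in the IAO basis, at B3LYP-D3(BJ)/def2-SVP. The transition state is early in both paths. The two paths are about the same in the mean share of their change in bond order that the two forming bonds have made, the share of its change in bond order that C1-C2 has made, the share of its change in bond order that C5-C6 has made and the synchronicity, all at the transition state. For the two products, with their opposite configurations at C5, the reaction energy in electronic energy between the separate, relaxed molecules of the two sides at ωB97M-V/def2-TZVP//B3LYP-D3(BJ)/def2-SVP in the gas phase on the exo path, -51.2 kcal/mol, is lower than that on the endo path, -45.9 kcal/mol. A second pair of barriers stands beside the first for the two transition states: the barrier in electronic energy above the separated molecules at B3LYP-D3(BJ)/def2-SVP in the gas phase on the endo path, 6.7 kcal/mol, is lower than that on the exo path, 9.5 kcal/mol.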